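How does `O=C=CCl` combine with `O=Cc1cc(F)cc(F)c1` to give the four-membered ring of `O=C1O[C@H](c2cc(F)cc(F)c2)[C@@H]1Cl`, and what happens to the bonds on the way?

Let us begin at the reactant end of the path, where each molecule still stands as drawn. Take the ketene, `O=[C:8]=[CH:3]Cl`. Its carbon C8 has a double bond to an oxygen of its own and a double bond to C3, and C3 carries one chlorine and one hydrogen. Now take the aldehyde, `Fc1cc(F)cc([CH:7]=[O:6])c1`. Its carbon C7 has a double bond to O6, one hydrogen, and a benzene ring that bears two fluorines, each meta to C7.

Next, go to the product end and read the drawing there. The product holds a ring of four atoms, three of them carbon and one oxygen. Going round it, C3 is bonded to C7, C7 to O6, O6 to C8, and C8 back to C3. Lay the two ends side by side and the list of changes can be written down. Two bonds form: C3-C7 and C8-O6. C3-C8 drops to a single bond, and C7-O6 drops to a single bond. The outer oxygen stays on C8 with its double bond, the chlorine stays on C3, and the fluorinated ring stays on C7. In the drawing, C3 and C7 are now stereocentres, each with four different groups.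

That leaves two questions open. Where on the path does the transition state lie? And do the two new bonds change together, or one after the other?

We need two conventions for walking the path. For the energies, what follows is electronic energy at B3LYP-D3(BJ)/def2-SVP in the gas phase wherever nothing else is named, with each barrier counted from the complex of the two partners. For reading the bonds, the bond orders are of Wiberg's kind, in the IAO basis and the charges are IAO charges.

Now to the top of the path. In the calculation, the transition state comes at 23% of the stretch of the path in which the bonds change, and judged by how far the bond changes have come, the transition state is early. The climb comes out as a barrier of 19.8 kcal/mol in electronic energy above the complex of the two partners at B3LYP-D3(BJ)/def2-SVP in the gas phase. Right beside it stands a barrier of 23.6 kcal/mol in electronic energy above the complex of the two partners at ωB97M-V/def2-TZVP//B3LYP-D3(BJ)/def2-SVP in the gas phase.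

Now for the second question, and the place to look is the pair of new bonds at the saddle. There, C8-O6 is further along than C3-C7 at the transition state. Keep your eye on the same two pairs of atoms as we move on along the path, and read their distances and bond orders as you go. At 26% of the stretch of the path in which the bonds change the electronic energy at B3LYP-D3(BJ)/def2-SVP in the gas phase is 19.6 kcal/mol above the complex of the two partners, with C3-C7 at 2.44 Å (bond order 0.25), C8-O6 at 1.67 Å (0.54).

To compare the two new bonds over the whole stretch, it helps to give each one a single mark on the path. C8-O6 is half changed at 25% of the stretch of the path in which the bonds change, and C3-C7 is half changed at 42% of that stretch.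

You may also ask whether there is a stopping place somewhere between the two ends, an intermediate with a single new bond. The path runs in one stage.

Finally, go to the far end of the stretch and look at the same two bonds, now in the ring of the product. At 98% of the stretch of the path in which the bonds change the electronic energy at B3LYP-D3(BJ)/def2-SVP in the gas phase is 10.8 kcal/mol below the complex of the two partners, with C3-C7 at 1.62 Å (bond order 0.91), C8-O6 at 1.39 Å (0.97).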